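The reaction as drawn is `[H]/N=C(/C)[NH:6][O:9][CH:7]=C>>[H]/N=C(/C)[N@@H+:6]([O-:9])[CH:7]=C`, with an amidine unit on N6 and a vinyl group on C7, and with O9 as the link between these two atoms in the reactant. What changes in this step is this: a carbon-nitrogen bond forms and a carbon-oxygen bond breaks; the class of this step holds steps that start from one molecule, taken from two public data sets and computed anew, that share one pattern of such changes with it. The sorting looks at the changing bonds and at which of them share an atom, at nothing beyond in the molecule; the members hold up to 10 non-hydrogen atoms. In the reactant, N6 carries one hydrogen and a single bond to the amidine carbon, which also bears a methyl group and a double bond to an imino nitrogen with its own hydrogen. O9 has two neighbours, N6 and C7. C7 is the substituted end of the vinyl group: it bears one hydrogen and a double bond to a terminal methylene carbon. One bond forms and one breaks: N6-C7 forms, joining the nitrogen directly to the vinyl carbon, and C7-O9 breaks. In the product, N6 has four substituents, the vinyl group being the new one, and bears a formal positive charge. O9 is now bound to N6 alone and bears a formal negative charge. The drawn product specifies the configuration at N6, whose four substituents are all different. Gas phase, electronic energies, barriers from the minimum at the reactant end of the path; the geometries come from B3LYP-D3(BJ)/def2-SVP. -0.3 kcal/mol: by so much this step's barrier moves from B3LYP/def2-SVP, 58.4 kcal/mol, to B3LYP-D3(BJ)/def2-SVP, 58.1 kcal/mol. That move has a median of -0.8 kcal/mol in its class (120 steps computed alike) and runs from -1.8 kcal/mol to -0.2 kcal/mol in eight of ten: this step lies inside that span. The class moves by -0.8 kcal/mol in the median, by less than its allowance; on a single step the median may help or not; for a next step of this class computed alike, add the class's median to its barrier at B3LYP/def2-SVP and allow 1.0 kcal/mol either way for the barrier at B3LYP-D3(BJ)/def2-SVP: of the steps counted, eight of ten or more bear that out. For this step the sum of 58.4 kcal/mol and the median is 57.6 kcal/mol; the barrier at B3LYP-D3(BJ)/def2-SVP is 58.1 kcal/mol, 0.5 kcal/mol away, within the allowance; without the median the distance is 0.3 kcal/mol; here the barrier at B3LYP/def2-SVP taken as it is lies nearer than the sum. The 120 steps counted include this step.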